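A: Here is the step as drawn: `C[N:1]([Cl:5])[B-:4]1([c:9]2cccc(C(F)(F)F)c2)OCCO1>>C[N:1]([B:4]1OCCO1)[c:9]1cccc(C(F)(F)F)c1.[Cl-:5]`. N1 carries a methyl group and Cl5, and it is bonded to B4. B4 bears a formal negative charge, the aryl carbon C9 and two ring oxygens. The ring holding those oxygens has five members. The aryl ring has a trifluoromethyl group meta to C9.

B: And the right-hand side?

A: C9 now sits on N1, B4 has three neighbours, and chloride stands free. The C9-N1 bond forms, and the C9-B4 and N1-Cl5 bonds break.

A: The step drawn here, read from left to right, is a shift of carbon from boron to nitrogen with loss of chloride.

B: What did the forecaster make of the barrier from the structures alone?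

A: The forecaster pictured one transition state for all three bond changes. It reasoned that the weak nitrogen-chlorine bond and the good leaving group would pull hard on the migrating aryl. The trifluoromethyl group should make C9 a poorer nucleophile, but the aryl group should still move readily. The negative charge on boron should push electrons toward nitrogen, and the ring oxygens should stabilise the boron that forms.

B: And the energy of the whole step?

A: The forecaster reasoned that a strong carbon-nitrogen bond would replace a weak nitrogen-chlorine bond and a boron-carbon bond. Donation from the nitrogen lone pair into the empty boron orbital should add to that, and the continuum should solvate chloride well.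

B: Then let us have numbers. How high is the saddle point?

A: Unless something else is named, an energy here is an electronic energy at ωB97M-V/def2-TZVP on geometries from B3LYP-D3(BJ)/ma-def2-SVP (with p functions on hydrogen) in a conductor-like polarizable continuum model of tetrahydrofuran and a barrier is counted from the reactant at its lowest located minimum; the geometries were optimised in that medium too. The calculation gives a 22.2 kcal/mol barrier at ωB97M-V/def2-TZVP//B3LYP-D3(BJ)/ma-def2-SVP (with p functions on hydrogen) in a conductor-like polarizable continuum model of tetrahydrofuran, in electronic energy, above the reactant at its lowest located minimum. The blind forecast of 14.0 kcal/mol for the barrier in electronic energy above the reactant at its lowest located minimum at ωB97M-V/def2-TZVP//B3LYP-D3(BJ)/ma-def2-SVP (with p functions on hydrogen) in a conductor-like polarizable continuum model of tetrahydrofuran turned out 8.2 kcal/mol too low.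

B: Is there a second starting point for the count?

A: There is one, and the count from it comes to a 22.2 kcal/mol barrier at ωB97M-V/def2-TZVP//B3LYP-D3(BJ)/ma-def2-SVP (with p functions on hydrogen) in a conductor-like polarizable continuum model of tetrahydrofuran, in electronic energy, above the minimum at the reactant end of the path.

B: What happens on the same geometries with other methods?

A: With the saddle point and the minima on both sides kept as optimised at B3LYP-D3(BJ)/ma-def2-SVP (with p functions on hydrogen), the barrier in electronic energy above the reactant at its lowest located minimum in a conductor-like polarizable continuum model of tetrahydrofuran comes to 12.2 kcal/mol at B3LYP-D3(BJ)/ma-def2-SVP (with p functions on hydrogen), 14.7 kcal/mol at B3LYP-D3(BJ)/def2-TZVP, 23.0 kcal/mol at M06-2X/def2-TZVP, 20.6 kcal/mol at ωB97X-D/def2-TZVP and 22.2 kcal/mol at ωB97M-V/def2-TZVP.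

B: And the medium?

A: Three continuum media stand beside the gas phase. The barrier, counted from the reactant at its lowest located minimum, falls by 6.7 kcal/mol on the way from the gas phase into a conductor-like polarizable continuum model of tetrahydrofuran, at B3LYP-D3(BJ)/ma-def2-SVP (with p functions on hydrogen), both on the geometries optimised in a conductor-like polarizable continuum model of tetrahydrofuran, in electronic energy. The barrier, counted from the reactant at its lowest located minimum, falls by 7.0 kcal/mol on the way from the gas phase into a conductor-like polarizable continuum model of dichloromethane, at B3LYP-D3(BJ)/ma-def2-SVP (with p functions on hydrogen), both on the geometries optimised in a conductor-like polarizable continuum model of tetrahydrofuran, in electronic energy. The barrier, counted from the reactant at its lowest located minimum, falls by 8.2 kcal/mol on the way from the gas phase into a conductor-like polarizable continuum model of water, at B3LYP-D3(BJ)/ma-def2-SVP (with p functions on hydrogen), both on the geometries optimised in a conductor-like polarizable continuum model of tetrahydrofuran, in electronic energy.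

B: Where does the step lead?

A: The calculation finds a reaction energy of -64.7 kcal/mol at ωB97M-V/def2-TZVP//B3LYP-D3(BJ)/ma-def2-SVP (with p functions on hydrogen) in a conductor-like polarizable continuum model of tetrahydrofuran, in electronic energy, between the minima at the two ends of the path. The step shows a reaction energy of -73.8 kcal/mol at B3LYP-D3(BJ)/ma-def2-SVP (with p functions on hydrogen) in a conductor-like polarizable continuum model of tetrahydrofuran, in electronic energy, between the minima at the two ends of the path. It also shows a reaction energy of -60.6 kcal/mol at ωB97M-V/def2-TZVP//B3LYP-D3(BJ)/ma-def2-SVP (with p functions on hydrogen) in a conductor-like polarizable continuum model of tetrahydrofuran, in electronic energy, between the separate, relaxed molecules of the two sides. The blind forecast of -45.0 kcal/mol for the reaction energy in electronic energy between the separate, relaxed molecules of the two sides at ωB97M-V/def2-TZVP//B3LYP-D3(BJ)/ma-def2-SVP (with p functions on hydrogen) in a conductor-like polarizable continuum model of tetrahydrofuran turned out 15.6 kcal/mol too high.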